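Groups on and next to the reacting atoms, straight from the drawing: `C[C:3]1=[CH:10][C@H:6]2[C:4](=O)[O:11][C@@H:8]1[C:1](c1ccco1)=[CH:5]2>>C[c:3]1[cH:10][cH:6][cH:5][c:1](-c2ccco2)[cH:8]1.O=[C:4]=[O:11]`. As drawn, from left to right, this step is a retro-Diels-Alder loss of carbon dioxide from the bicyclic adduct of a 2-pyrone and an alkyne. The reactant has two bridgehead carbons, C6 and C8, each bearing one hydrogen. C6 carries the carbonyl carbon C4 of a lactone, and C8 carries the ring oxygen O11 of that same lactone. Beside C8 stand C3, which bears a methyl group, and C1, which bears a furan ring through the furan carbon next to its oxygen. Beside C6 stand C10 and C5, each bearing one hydrogen. Three two-atom bridges join C6 and C8: the lactone unit C4 and O11, the pair C10 and C3, and the pair C5 and C1. The carbons C3, C10, C6, C5, C1 and C8 make up a six-membered ring, drawn with C10-C3 and C5-C1 as double bonds and C6-C10, C6-C5, C3-C8 and C8-C1 as single bonds. In the step, C6-C4 breaks and C8-O11 breaks, and the lactone bridge comes away as carbon dioxide, where O11-C4 rises to a double bond. The six carbons of the ring are a benzene ring in the product, and C6-C10, C6-C5, C3-C8, C8-C1, C10-C3 and C5-C1 are all aromatic ring bonds there. C3 and C1 stand meta to each other on that benzene ring, with C8 between them. Nothing was optimised in a solvent model: the gas-phase geometries are kept, and the energy in such a model is computed on them as they are; one level serves throughout, B3LYP-D3(BJ)/def2-SVP, and the energies are electronic; barriers are heights above the reactant at its lowest located minimum. This step's barrier is 16.9 kcal/mol in the gas phase and 16.4 kcal/mol in a conductor-like polarizable continuum model of acetonitrile; the shift with the change of medium is -0.5 kcal/mol. In the class as counted, 367 steps, a median shift of -1.0 kcal/mol is found, and a span of -1.8 kcal/mol to -0.2 kcal/mol for eight of ten; this step is one of the counted; it lies within that span. Should a further step of the class come up, the barrier in the gas phase less 1.0 kcal/mol serves as the estimate of the one in the conductor-like model of acetonitrile, plus or minus 0.8 kcal/mol, the span's greatest distance from the median; the margin tells how well the one medium's barrier can stand in for the other's, nothing on the continuum model's accuracy; more than half of the median shift is margin here (0.8 kcal/mol of 1.0 kcal/mol): the direction carries to a further step, the size much less so. For the step at hand, 16.9 kcal/mol less 1.0 kcal/mol gives 15.9 kcal/mol, and the calculation in the conductor-like model of acetonitrile has 16.4 kcal/mol, and that leaves 0.5 kcal/mol, inside the margin; with nothing taken off the gap would be the same, 0.5 kcal/mol.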